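Which bonds does this step make, which does it change, and what stands at each reacting atom of the two molecules? In `C[C:8]#[N+:6][S-:9].CC/[CH:3]=[CH:2]/C=O>>CC[C@H:3]1[S:9][N:6]=[C:8](C)[C@@H:2]1C=O`, a methyl group sits on C8 of the nitrile sulfide, an aldehyde group sits on C2 of the alkene and an ethyl group sits on C3, and C2 and C3 each carry one hydrogen. The step drawn here, read from left to right, is a 1,3-dipolar cycloaddition of a nitrile sulfide to an alkene. The nitrile sulfide `C[C:8]#[N+:6][S-:9]` is an open chain of carbon C8, nitrogen N6 and sulfur S9, with a triple bond C8-N6, a formal positive charge on N6 and a formal negative charge on S9. The alkene `CC/[CH:3]=[CH:2]/C=O` is an open-chain aldehyde whose double bond C2-C3 stands next to the carbonyl group. The product `CC[C@H:3]1[S:9][N:6]=[C:8](C)[C@@H:2]1C=O` is a single neutral molecule holding a five-membered ring of three carbons, one nitrogen and one sulfur. Two bonds form: C8-C2 joins the nitrile carbon to the carbon bearing the aldehyde group, and S9-C3 joins the sulfur to the carbon bearing the ethyl group. C8-N6 drops to a double bond and C2-C3 drops to a single bond, and no bond breaks as drawn. N6 and S9 carry no formal charge in the product. C2 and C3 are drawn as stereocentres there. The comparison is of electronic energies in the gas phase; reaction energies are differences between the separate, relaxed molecules of the two sides; the geometries come from B3LYP-D3(BJ)/def2-SVP and stay the same at both levels. From M06-2X/def2-TZVP to ωB97M-V/def2-TZVP this step's reaction energy goes from -39.6 kcal/mol to -45.7 kcal/mol; that is a shift of -6.1 kcal/mol. Among the 792 steps counted for this class, shifts run from -6.6 kcal/mol to -5.3 kcal/mol in eight cases of ten, with a median of -6.0 kcal/mol; this step is among those counted and lies inside that span. As to a further step of the class, take 6.0 kcal/mol off the value at M06-2X/def2-TZVP, and the result estimates that step's reaction energy at ωB97M-V/def2-TZVP, usually to within 0.7 kcal/mol, that span's farthest reach from its median; such a margin covers the move from one level to the other and says nothing of the error left at the second. This step by the rule: -39.6 kcal/mol less 6.0 kcal/mol comes to -45.6 kcal/mol, where ωB97M-V/def2-TZVP gives -45.7 kcal/mol; the two values lie 0.1 kcal/mol apart, inside the margin.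

How often such an estimate holds was counted on some computed cases of the class; for further cases it may hold less often.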